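What could the forecaster see, and what could it not? It had the structures, the bonds that change, the level, the medium and the questions to answer. It had no length, no bond order and no energy from the calculation. The reaction as drawn is `[H]/N=[C:2](\C)[CH2:6][NH:5][NH2:3]>>[NH:5]=[CH2:6].[H]/N=[C:2](\C)[NH2:3]`. In the reactant, C2 carries a doubly bonded nitrogen, a methyl group and the methylene carbon C6. C6 is joined to N5, and N5 to the terminal nitrogen N3. Reading across the arrow, C2-N3 forms, C6-C2 breaks, N5-N3 breaks and C6-N5 rises to a double bond. C6 and N5 leave as one small fragment, and N3 ends up on C2 beside the other nitrogen.

From these bonds the forecaster pictured C2, C6, N5 and N3 as a ring at the transition state. It reasoned that a cyclic shift through four centres would carry an intrinsic penalty in its orbitals. The groups were expected to give some help. The nitrogen on C2 should make C2 electrophilic, and the lone pair of N3 could then begin bonding there. The forecaster argued that the lone pair on N5 would assist the loss of the weak N5-N3 bond by pushing into the developing C6-N5 double bond. It still judged the ring to be a constraint that would leave the barrier only somewhat below that of an unassisted shift. Both breaking bonds were expected to be stretched beyond their normal lengths at the transition state. The forecaster reasoned that N5-N3 would stretch to a smaller final distance than C6-C2, since it would start out weaker and shorter. With the bonds only partly changed, the transition state should sit centrally along the path.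

What has to be known before any of this can be tested? The first requirement is a genuine saddle point between the two ends. The optimised structure has a single imaginary frequency of 559i cm-1. Which atoms carry that motion? N5-N3 makes up 80% of the stretching of the three forming and breaking bonds in the imaginary mode; C6-C2 makes up 15% of the stretching of the three forming and breaking bonds in the imaginary mode; C2-N3 makes up 5% of the stretching of the three forming and breaking bonds in the imaginary mode.

Next come the distances, one bond at a time. How long is the carbon-carbon bond that is lost? The reactant has a C6-C2 distance of 1.52 Å at the reactant end of the path, and the saddle point has a C6-C2 distance of 1.72 Å at the transition state. The forecast of 2.15 Å for C6-C2 is 0.43 Å longer than the calculated value. And the nitrogen-nitrogen bond? The starting geometry has an N5-N3 distance of 1.41 Å at the reactant end of the path, and the saddle point has an N5-N3 distance of 1.80 Å at the transition state. The forecast of 1.95 Å for N5-N3 is 0.15 Å longer than the calculated value and counts as a hit. But the guess that N5-N3 would be shorter than C6-C2 at the transition state does not hold. The new bond to N3 needs its own pair of values: the saddle point holds a C2-N3 distance of 1.53 Å, set against a C2-N3 distance of 1.38 Å at the product end of the path.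

What does reaching this geometry cost? An energy means nothing until its terms are fixed: what follows is electronic energy at ωB97M-V/def2-TZVP on geometries from B3LYP-D3(BJ)/def2-SVP in the gas phase wherever nothing else is named, with each barrier counted from the minimum at the reactant end of the path. The step has a barrier in electronic energy above the minimum at the reactant end of the path at ωB97M-V/def2-TZVP//B3LYP-D3(BJ)/def2-SVP in the gas phase that comes to 73.0 kcal/mol. The blind forecast of 58.0 kcal/mol for the barrier in electronic energy above the minimum at the reactant end of the path at ωB97M-V/def2-TZVP//B3LYP-D3(BJ)/def2-SVP in the gas phase lies 15.0 kcal/mol under the calculated value. For the step as a whole, the calculation reports a reaction energy in electronic energy between the minima at the two ends of the path at ωB97M-V/def2-TZVP//B3LYP-D3(BJ)/def2-SVP in the gas phase that comes to -16.8 kcal/mol.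

One question remains: where on the path does the saddle point stand? Distances alone cannot answer it, and a common measure is required: by bond order is meant the Wiberg bond order in the IAO basis, by charge the IAO charge, at B3LYP-D3(BJ)/def2-SVP. The saddle point carries a C2-N3 bond order of 0.84 at the transition state, a C6-C2 bond order of 0.70 and an N5-N3 bond order of 0.64. The bond joining C6 to N5 shows a C6-N5 bond order of 1.13. Measured against the full change of each bond, C2-N3 stands at 71% of its change in bond order, C6-C2 stands at 28% of its change in bond order, and N5-N3 stands at 39% of its change in bond order. At the transition state, C6-C2 is less advanced than C2-N3, and at the transition state, C2-N3 is further along than N5-N3. Does the path hold any intermediate stop? The calculation says that along the path the bonds change in one stage. Over all three bonds, the three forming and breaking bonds have made 46% of their change in bond order on average at the transition state. The blind forecast that the transition state would be central holds: the saddle point is central.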